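`C[S@:3](=[O:9])[S:6][CH2:5]c1ccoc1`

A methyl group sits on S3 and a furan ring on C5 in the step as drawn: `C[S@:3](=[O:9])[S:6][CH2:5]c1ccoc1>>C[S:3][OH:9].c1cc([CH:5]=[S:6])co1`.

As drawn, from left to right, this step is a syn elimination of a thiosulfinate over five centres, giving a thiocarbonyl compound and a sulfenic acid.

What stands on the left? One molecule, `C[S@:3](=[O:9])[S:6][CH2:5]c1ccoc1`, with two sulfur atoms joined to each other. S3 is double-bonded to O9 and single-bonded to S6. S6 is linked to C5, a methylene carbon, and H5 is one of its two hydrogens.

What stands on the right? Two molecules. In the sulfenic acid `C[S:3][OH:9]`, S3 is single-bonded to O9, and O9 carries the former H5. In the thiocarbonyl compound `[S:6]=[CH:5]c1ccoc1`, C5 is double-bonded to S6 and carries one hydrogen.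

Which bonds are new and which are gone? H5-O9 forms, and it is the one new bond on the product side. H5-C5 breaks, and so does S6-S3. C5-S6 rises to a double bond. S3-O9 drops to a single bond.

Which atoms take part in the ring of the transition state? H5, C5, S6, S3 and O9 form a ring of five atoms.

What becomes of the stereocentre? S3 is drawn as a stereocentre in the reactant, and the two products are drawn with none.

Both reaction energies are differences between the separate, relaxed molecules of the two sides, product side less reactant side; energies, geometries and harmonic frequencies alike come from B3LYP-D3(BJ)/def2-SVP, gas phase; in this class one molecule becomes two; 298.15 K, every species an ideal gas at 1 atm. The correction of this step is -14.3 kcal/mol: its reaction energy is 11.6 kcal/mol in electronic energy and -2.7 kcal/mol in free energy. -12.7 kcal/mol is the entropy term by itself: splitting one molecule into two trades vibration for translation and rotation; the remaining -1.6 kcal/mol of the correction comes from zero-point energy and thermal enthalpy. Class aside, over 8,144 computed steps in which one molecule becomes two, none larger than 24 non-hydrogen atoms, the middle one of the corrections is -15.1 kcal/mol; four in five stay between -17.1 kcal/mol and -13.3 kcal/mol; where no class is known, take 15.1 kcal/mol off the electronic reaction energy and keep a margin of 2.0 kcal/mol. That margin comes from the steps counted, most of which lose a small molecule, and does not hold for every class: many steps that split a molecule take off about 18 kcal/mol. For the 83 steps counted in this class alone the correction has a median of -14.2 kcal/mol and spans -15.4 kcal/mol to -13.5 kcal/mol in four cases of five; this step's own correction lies inside that range. To estimate the reaction energy in free energy of a further step of this class, take 14.2 kcal/mol off its electronic reaction energy and allow 1.2 kcal/mol, as far as that range reaches from the median; it is the correction's spread that the margin measures: how accurate the reaction energy is at this level is another matter. This step by the coarser rule: -3.5 kcal/mol, against -2.7 kcal/mol from the calculation, a gap of 0.8 kcal/mol, inside that rule's margin of 2.0 kcal/mol. By the class's rule the estimate is 11.6 kcal/mol less 14.2 kcal/mol, or -2.6 kcal/mol: a gap of 0.1 kcal/mol to the computed -2.7 kcal/mol, inside that rule's margin of 1.2 kcal/mol; here the class's rule comes nearer. A basis as small as def2-SVP describes oxidised sulfur poorly. On the same geometries the more reliable ωB97M-V/def2-TZVP gives this step an electronic reaction energy of +17.7 kcal/mol. In free energy that makes +3.4 kcal/mol, which is uphill, not downhill.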